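Two rival paths start from one pair of structures, `[CH:5]#[N+:9][NH-:1]` and `CC/[CH:7]=[CH:4]/C`, and they part over a single matter: which end of the one molecule meets which carbon of the other. In `[CH:5]#[N+:9][NH-:1]` three atoms stand in a chain, C5, N9 and N1, with a formal positive charge on N9 and a formal negative charge on N1. `CC/[CH:7]=[CH:4]/C` has a double bond between C4 and C7, with a methyl group on C4 and an ethyl group on C7. Two pairings of these ends are open.

Path 1 is `[CH:5]#[N+:9][NH-:1].CC/[CH:7]=[CH:4]/C>>CC[C@H:7]1[NH:1][N:9]=[CH:5][C@@H:4]1C`: C5-C4 and N1-C7 are the new bonds. Path 2 is `[CH:5]#[N+:9][NH-:1].CC/[CH:7]=[CH:4]/C>>CC[C@H:7]1[CH:5]=[N:9][NH:1][C@@H:4]1C`: C5-C7 and N1-C4 are the new bonds. In each, two bonds form, C4-C7 drops to a single bond, and a five-membered ring closes from C4, C7, N1, N9 and C5. In the product of path 1 the ethyl-bearing carbon is bonded to N1 and the methyl-bearing carbon to C5; in the product of path 2 the ethyl-bearing carbon is bonded to C5 and the methyl-bearing carbon to N1. Both products carry a hydrogen on N1 and a hydrogen on C5, and both have a double bond between C5 and N9.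

Four matters stay open. How far have the new bonds come at each transition state? What barrier does each path have? Do the charges on the reacting atoms tell the two pairings apart? And what do the two rings come to as products?

In both paths the reacting atoms form a ring of five atoms at the transition state. By bond order is meant the Wiberg bond order in the IAO basis, by charge the IAO charge, at B3LYP-D3(BJ)/def2-SVP. For the pairing of C5 with C4 and of N1 with C7, C5-C4 has made 27% of its change in bond order at the transition state of path 1, and N1-C7 has made 21% of its change in bond order. For the other pairing, C5-C7 has made 27% of its change in bond order at the transition state of path 2, and N1-C4 has made 21% of its change in bond order. The transition state is early in both paths.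

Both saddle points now stand in view, and their heights are the next concern. Energies are given in electronic energy at ωB97M-V/def2-TZVP//B3LYP-D3(BJ)/def2-SVP in the gas phase, unless something else is named, and a barrier is counted from the separated molecules. The two paths, set side by side, give this comparison: the barrier in electronic energy above the separated molecules at ωB97M-V/def2-TZVP//B3LYP-D3(BJ)/def2-SVP in the gas phase on path 1, 9.7 kcal/mol, and that on path 2, 9.9 kcal/mol, are about the same. Put as a gap, the barrier in electronic energy above the separated molecules at ωB97M-V/def2-TZVP//B3LYP-D3(BJ)/def2-SVP in the gas phase of path 2 and that of path 1 lie 0.2 kcal/mol apart, which counts as about the same. Path 1 and path 2 lie too close to name a winner.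

What of the charges on the reacting atoms? The two paths are about the same in the charge on C5 and the charge on N1, all at the transition state. The two alkene carbons remain to be read. In path 1 the carbon joining C5 is C4, and in path 2 it is C7. Path 1 has -0.14 e on C4 at the transition state of path 1 and -0.12 e on C7. Path 2 has -0.15 e on C7 at the transition state of path 2 and -0.11 e on C4.

And the two rings as products? The reaction energy in electronic energy between the separate, relaxed molecules of the two sides at ωB97M-V/def2-TZVP//B3LYP-D3(BJ)/def2-SVP in the gas phase on path 1, -68.2 kcal/mol, and that on path 2, -67.9 kcal/mol, are about the same. One other pair of barriers stands beside these for the reader to weigh: the barrier in electronic energy above the separated molecules at B3LYP-D3(BJ)/def2-SVP in the gas phase on path 1, 6.3 kcal/mol, and that on path 2, 6.4 kcal/mol, are about the same.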